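I start with what is drawn. `COC(=O)[N:1]=[N+:2]=[N-:7]` has the ester group on N1, then N2 in the middle, then N7 at the open end with nothing on it. `C[CH:8]=[CH2:9]` has a methyl group on C8, and C9 is a bare methylene end. So each partner has one end that carries a group and one end that carries none.

Two ends meet two ends, and that can happen in two ways. I write one down: `COC(=O)[N:1]=[N+:2]=[N-:7].C[CH:8]=[CH2:9]>>COC(=O)[N:1]1[N:2]=[N:7][C@H:8](C)[CH2:9]1`. Here N1-C9 forms and N7-C8 forms, and the methyl-bearing C8 lands on the terminal nitrogen. This is the substituted carbon at terminal nitrogen path, and it ends in `COC(=O)N1C[C@@H](C)N=N1`. I write the other: `COC(=O)[N:1]=[N+:2]=[N-:7].C[CH:8]=[CH2:9]>>COC(=O)[N:1]1[N:2]=[N:7][CH2:9][C@H:8]1C`. Here N1-C8 forms and N7-C9 forms. This is the substituted carbon at substituted nitrogen path, and it ends in `COC(=O)N1N=NC[C@H]1C`. Both paths make two new bonds, and on both the reacting atoms form a ring of five atoms at the transition state. The pairing is what differs.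

What would one guess from the structures alone? The forecaster reasoned that the ester group would pull electron density out of the azide. It reasoned that the methyl group would make the alkene a mild donor. It expected that the main interaction would be donation from the alkene pi bond into the empty orbital of the azide. The forecaster thought that this donating orbital would sit mainly on C9 and that the accepting orbital would sit mainly on N7. It expected that positive character would settle on C8, where the methyl group should stabilise it. C9 should then pair with N7, and C8 should close onto N1. The forecaster judged that the contact between the methyl group and the ester group should shrink the preference without outweighing it. The forecaster expected that the substituted carbon at substituted nitrogen path would have the lower barrier, and it guessed a size for the gap.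

Energies are given in electronic energy at ωB97M-V/def2-TZVP//B3LYP-D3(BJ)/def2-SVP in the gas phase and a barrier is counted from the separated molecules, unless something else is named. Barriers next: the blind forecast that the substituted carbon at substituted nitrogen path would have the lower barrier holds: the barrier in electronic energy above the separated molecules at ωB97M-V/def2-TZVP//B3LYP-D3(BJ)/def2-SVP in the gas phase on the substituted carbon at terminal nitrogen path, 21.1 kcal/mol, is higher than that on the substituted carbon at substituted nitrogen path, 19.9 kcal/mol. The substituted carbon at substituted nitrogen path is favoured over the substituted carbon at terminal nitrogen path, of the paths computed, and the barrier in electronic energy above the separated molecules at ωB97M-V/def2-TZVP//B3LYP-D3(BJ)/def2-SVP in the gas phase of the substituted carbon at substituted nitrogen path lies 1.2 kcal/mol below that of the substituted carbon at terminal nitrogen path. On the size of that gap, the blind forecast of 2.0 kcal/mol for the gap by which the substituted carbon at substituted nitrogen path would lie below the other, both barriers taken in electronic energy above the separated molecules at ωB97M-V/def2-TZVP//B3LYP-D3(BJ)/def2-SVP in the gas phase, came out 0.8 kcal/mol too large, which counts as a hit.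

I turn to the ring that each path ends in. The reaction energy in electronic energy between the separate, relaxed molecules of the two sides at ωB97M-V/def2-TZVP//B3LYP-D3(BJ)/def2-SVP in the gas phase on the substituted carbon at terminal nitrogen path, -32.2 kcal/mol, and that on the substituted carbon at substituted nitrogen path, -32.5 kcal/mol, are about the same.

Now the transition states themselves. The charges are IAO charges and the bond orders are of Wiberg's kind, in the IAO basis, at B3LYP-D3(BJ)/def2-SVP. The transition state is early in both paths. The two paths are about the same in the mean share of their change in bond order that the two forming bonds have made, the charge on N1 and the charge on N7, all at the transition state.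

Then I look for what differs. The synchronicity at the transition state of the substituted carbon at terminal nitrogen path, 0.94, is larger than that at the transition state of the substituted carbon at substituted nitrogen path, 0.88. The alkene carbons come next. One transition state shows a charge of -0.22 e on C9 at the transition state of the substituted carbon at terminal nitrogen path and a charge of -0.12 e on C8. The other shows a charge of -0.05 e on C8 at the transition state of the substituted carbon at substituted nitrogen path and a charge of -0.30 e on C9.

I finish with one more pair of barriers. The barrier in electronic energy above the separated molecules at B3LYP-D3(BJ)/def2-SVP in the gas phase on the substituted carbon at substituted nitrogen path, 12.6 kcal/mol, is lower than that on the substituted carbon at terminal nitrogen path, 13.9 kcal/mol.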